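The bonds to be made in `C[C:3]#[N+:9][S-:4].C[C:5](C)=[CH:1]c1ncco1>>C[C:3]1=[N:9][S:4][C:5](C)(C)[C@@H:1]1c1ncco1` are C3-C1 and S4-C5, and no bond between the reacting atoms breaks outright. Two others change their order instead: C3-N9 drops from a triple to a double bond, and C1-C5 drops to a single bond.

Consider the partners as drawn. In `C[C:3]#[N+:9][S-:4]` the reacting unit is a run of three atoms: C3, which bears a methyl group, is triply bonded to N9, and N9 is singly bonded to S4, with a formal positive charge on N9 and a formal negative charge on S4. The two ends of that run, C3 and S4, are the atoms that acquire new partners. In `C[C:5](C)=[CH:1]c1ncco1` the double bond joins C5, which bears two methyl groups, to C1, which bears one hydrogen and a five-membered ring containing one nitrogen and one oxygen. That ring is attached through the carbon lying between its two heteroatoms, and it is drawn unchanged on both sides of the arrow.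

The labels fix the orientation: S4 ends up on C5, the carbon with the two methyl groups, and C3 on C1, the carbon with the ring substituent. The product `C[C:3]1=[N:9][S:4][C:5](C)(C)[C@@H:1]1c1ncco1` contains a new five-membered ring running C3, N9, S4, C5, C1 and back to C3. Nitrogen and sulfur remain joined by a single bond, C3 keeps its methyl group, and C1 is a stereocentre drawn with one defined configuration. The formal charges of the partners are gone from this structure. C3-C1 and S4-C5 form in the same step, across one saddle point.

Each number in a solvent rests on single points at the gas-phase geometries, in electronic energy at B3LYP-D3(BJ)/def2-SVP, and is set against the gas phase; the barrier is counted from the complex of the two partners; up to 0.5 kcal/mol counts as about the same. For this addition the calculation gives a barrier of 16.0 kcal/mol in the gas phase. The conductor-like model raises the barrier by 1.3 kcal/mol in acetonitrile and raises it by 0.7 kcal/mol in toluene. SMD raises the barrier by 1.5 kcal/mol in acetonitrile and raises it by 1.4 kcal/mol in toluene. Between the conductor-like model and SMD the barrier differs most for toluene: by 0.7 kcal/mol, SMD's being the higher. Charges are IAO charges. The labelled atoms are the carbon C3, the nitrogen N9 and the sulfur S4 of `C[C:3]#[N+:9][S-:4]` and the two double-bond carbons C5 and C1 of `C[C:5](C)=[CH:1]c1ncco1`; at them C3-C1 and S4-C5 form, C3-N9 drops to a double bond and C1-C5 drops to a single bond. Signs aside, the labelled atoms bear about as much charge at the transition state as at the reactant end of the path. Of every 100 steps computed alike whose labelled atoms bear about as much charge, signs aside, at the transition state, acetonitrile in the conductor-like model lowers the barrier in 51, leaves it about the same in 33 and raises it in 16: this step is one of the 16 with the higher barrier; in SMD acetonitrile raises this step's barrier.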